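All the forecaster had was the drawing: the two molecules, the bonds that change, the level and the medium. It had no number from the calculation and no picture of the transition state. The reaction as drawn is `Clc1ccc([CH:5]=[N+:4]=[N-:8])cc1.N#CC[C:9]#[CH:1]>>N#CC[C:9]1=[CH:1][C@H:5](c2ccc(Cl)cc2)[N:4]=[N:8]1`.

The step drawn here, read from left to right, is a 1,3-dipolar cycloaddition of a diazo compound to an alkyne.

Partner A is `[N-:8]=[N+:4]=[CH:5]c1ccc(Cl)cc1`, which bears N4, C5 and N8, and partner B is `[CH:1]#[C:9]CC#N`, which bears C1 and C9. C5 carries a hydrogen and the chlorophenyl ring, and it is tied to N4, which is tied to the end nitrogen N8. On the other molecule C1 is the open end of the triple bond, with its hydrogen, and C9 carries the cyanomethyl group. Two bonds form, C5-C1 and N8-C9, and they close a ring of five atoms: C1, C5, N4, N8 and C9. C5-N4 drops to a single bond, C1-C9 drops from a triple to a double bond, and C5 becomes a stereocentre.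

The forecaster reasoned that the carbon end of the diazo group would be the nucleophilic end and would lead the attack on the alkyne. It reasoned that the exposed terminal carbon C1 would be the site for C5. The forecaster expected N8-C9 to stay longer than C5-C1 at the transition state because the nitrogen end would bond more slowly and the substituent on C9 would hold that bond back. It reasoned that the cyano group would activate the alkyne only weakly because a methylene would insulate it. The forecaster judged that this mild activation and the aryl group on the dipole would set the height of the barrier. The forecaster reasoned that a strongly exothermic reaction should reach its transition state early.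

The saddle point in the calculation has a single imaginary frequency of 453i cm-1. Along the path the bonds change in one stage. The structure at that point has a C5-C1 distance of 2.24 Å at the transition state, and the forecast of 2.20 Å for C5-C1 proved 0.04 Å too short, which counts as a hit. The other new bond has an N8-C9 distance of 2.31 Å. The forecast of 2.50 Å for N8-C9 proved 0.19 Å too long. The finished ring carries a C5-C1 distance of 1.50 Å at the product end of the path and an N8-C9 distance of 1.44 Å.

The climb to that saddle point is the next question. Here the level is ωB97M-V/def2-TZVP//B3LYP-D3(BJ)/def2-SVP in the gas phase, energies are told in electronic energy and a barrier is measured from the separated molecules, save where something else is named. Level after level on the same structures (the saddle point and the minima on both sides, from B3LYP-D3(BJ)/def2-SVP), the barrier in electronic energy above the separated molecules in the gas phase reads 11.1 kcal/mol at B3LYP-D3(BJ)/def2-SVP, 15.7 kcal/mol at B3LYP/6-31G(d), 9.5 kcal/mol at B3LYP-D3(BJ)/6-31G(d), 14.2 kcal/mol at ωB97X-D/def2-SVP and 14.5 kcal/mol at ωB97M-V/def2-TZVP. The blind forecast of 13.0 kcal/mol for the barrier in electronic energy above the separated molecules at ωB97M-V/def2-TZVP//B3LYP-D3(BJ)/def2-SVP in the gas phase proved 1.5 kcal/mol too low, which counts as a hit. For the step as a whole there is a reaction energy that comes to -56.2 kcal/mol in electronic energy between the separate, relaxed molecules of the two sides at ωB97M-V/def2-TZVP//B3LYP-D3(BJ)/def2-SVP in the gas phase.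

That leaves the question of how far the bonds have come at the saddle point. For this, the bond orders are of Wiberg's kind, in the IAO basis and the charges are IAO charges, at B3LYP-D3(BJ)/def2-SVP. The new bonds appear as C5-C1 with a bond order of 0.30 at the transition state and N8-C9 with a bond order of 0.24. Beside them, the bonds of the partners show C5-N4 with a bond order of 1.27, C1-C9 with a bond order of 2.57 and N8-N4 with a bond order of 2.28. The two forming bonds have made 26% of their change in bond order on average, with a synchronicity of 0.87 at the transition state. The blind forecast that the transition state would be early holds: this is an early transition state.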